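Cyanomethyl member: `N#CC[C@@H:7]1[CH:4]=[CH:1][CH2:3][S@@:2](=O)[O:6]1>>N#CC/[CH:7]=[CH:4]/[CH:1]=[CH2:3].O=[S:2]=[O:6]`. 3-nitrophenyl member: `O=[N+]([O-])c1cccc([C@H:7]2[CH:4]=[CH:1][CH2:3][S@:2](=O)[O:6]2)c1>>O=[N+]([O-])c1cccc(/[CH:7]=[CH:4]/[CH:1]=[CH2:3])c1.O=[S:2]=[O:6]`.

Taken from left to right as drawn, the one reaction is a retro-hetero-Diels-Alder loss of sulfur dioxide from a sultine to a diene and so is the other.

Same in both: the left-hand side is one molecule, a six-membered ring running C7, C4, C1, C3, S2, O6 and back to C7, with a double bond between C4 and C1 and an extra oxygen on S2 outside the ring. The right-hand side is two molecules in both: a diene with the carbon chain C7, C4, C1, C3, and sulfur dioxide, which holds S2, O6 and that extra oxygen. The ring is cut in two places, the same two in each member. C3-S2 and C7-O6 break. C3-C1 rises to a double bond. C4-C7 rises to a double bond. O6-S2 rises to a double bond. C1-C4 drops to a single bond. C3 and C7 are now the two ends of the diene.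

The changed group sits on C7 on both sides, directly on an atom whose bonds change. In the cyanomethyl member, C7 carries a methylene carbon, and the cyano group hangs on that methylene. In the 3-nitrophenyl member, C7 carries a benzene ring through one ring carbon, and the nitro group stands on the ring at position three, counted from that carbon.

Both reaction energies are defined alike: the difference between the separate, relaxed molecules of the two sides, with the left-hand side subtracted; the same structures, those optimised at B3LYP-D3(BJ)/def2-SVP, are used at both levels; which member has the lower, that is the more negative, reaction energy is said only for differences above 1.0 kcal/mol; only the level changes; the reaction energies stay electronic and in the gas phase.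

Taken at B3LYP-D3(BJ)/def2-SVP, the reaction energy is 14.8 kcal/mol in the cyanomethyl member's case and 9.3 kcal/mol in the 3-nitrophenyl member's: the 3-nitrophenyl member is lower in reaction energy by 5.5 kcal/mol.

For the reaction energy at ωB97M-V/def2-TZVP the calculation returns 9.2 kcal/mol for the cyanomethyl member and 6.1 kcal/mol for the 3-nitrophenyl member; the two differ by 3.1 kcal/mol, with the 3-nitrophenyl member the lower.

On paper, the 3-nitrophenyl member's reaction forwards and the cyanomethyl member's backwards add up to an exchange, whose energy is the 3-nitrophenyl member's reaction energy less the cyanomethyl member's.

On going from B3LYP-D3(BJ)/def2-SVP to ωB97M-V/def2-TZVP the reaction energy of the cyanomethyl member shifts by -5.6 kcal/mol, the one of the 3-nitrophenyl member by -3.2 kcal/mol; the difference was -5.5 kcal/mol and becomes -3.1 kcal/mol: a change of 2.4 kcal/mol.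

In this class, where 240 pairs of 221 reactions are counted, signs aside, the median is 5.6 kcal/mol for a reaction energy's shift and 0.4 kcal/mol for a difference's change, and 1.4 kcal/mol bounds the change in eight pairs out of ten; ranking is possible at B3LYP-D3(BJ)/def2-SVP for 132 pairs: at ωB97M-V/def2-TZVP the ranking comes out the same in 105, opposite in none, too close to call in 27; that count includes this pair.

In the case of one more pair from this class, the difference at B3LYP-D3(BJ)/def2-SVP serves as the estimate at ωB97M-V/def2-TZVP, to within 1.4 kcal/mol eight times out of ten; the lower member stays the lower in 105 of 132 pairs that can be ranked; for a single reaction energy the median shift is 5.6 kcal/mol, two times the difference's 0.4 kcal/mol or more; the counts compare one setting with the other and give no verdict on either level.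

This pair: a change of 2.4 kcal/mol in the difference, outside the 1.4 kcal/mol that covers eight pairs in ten; the 3-nitrophenyl member stays the lower member, at B3LYP-D3(BJ)/def2-SVP and at ωB97M-V/def2-TZVP.

How often such an estimate holds was counted on some computed cases of the class; for further cases it may hold less often.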